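The forecaster thought of a good electronic match as soon as it saw the two structures. Here is the step as drawn, with labels on the reacting atoms: `C/[N:8]=[N+:2](\C)[N-:6]C.N#C[C:9]#[C:5]C#N>>C[N:8]1[N:2](C)[N:6](C)[C:5](C#N)=[C:9]1C#N`. As drawn, from left to right, this step is a 1,3-dipolar cycloaddition of an azimine to an alkyne. Partner A is `C/[N:8]=[N+:2](\C)[N-:6]C`, which bears N2, N6 and N8, and partner B is `N#C[C:9]#[C:5]C#N`, which bears C5 and C9.

Reading the drawing for my own later use: N8, N2 and N6 form a chain of three nitrogens, and each of the three carries a methyl group. N2 bears the formal plus charge and N6 the formal minus charge, while N8 is joined to N2 by a double bond. In partner B, C5 and C9 are joined by a triple bond, and each of them carries one cyano group. On the right of the arrow no formal charge is left. Two new bonds form, N8-C9 and N6-C5, and they close a five-membered ring made of N8, N2, N6, C5 and C9. N8-N2 drops to a single bond. The carbons C5 and C9 end up joined by a double bond, with both cyano groups still in place.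

Back to that match. The forecaster reasoned that partner A would be electron-rich, with three alkyl groups on its nitrogens and a high-lying filled orbital. It reasoned that the two cyano groups would pull electron density out of the triple bond and give partner B a very low empty orbital. The forecaster concluded that this pairing should keep the barrier low. The forecaster judged the step strongly exothermic. It argued that two pi bonds would be traded for two sigma bonds and that a charge-separated dipole would end as a neutral ring. From there the transition state should come early on the path, with long forming bonds. In the forecaster's view, the lengths were a matter of symmetry. The forecaster reasoned that the two ends of partner A were equivalent and that partner B was symmetric as well. The forecaster inferred that neither forming bond had an electronic reason to run ahead of the other. It expected one long distance for N8-C9 and the same one for N6-C5.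

Now the calculation, item by item. Unless the sentence names something else, read every energy as electronic energy at ωB97M-V/def2-TZVP on geometries from B3LYP-D3(BJ)/def2-SVP in the gas phase and every barrier as measured from the separated molecules. On the path itself, the path runs in one stage. The step as a whole comes with a -59.1 kcal/mol reaction energy at ωB97M-V/def2-TZVP//B3LYP-D3(BJ)/def2-SVP in the gas phase, in electronic energy, between the separate, relaxed molecules of the two sides.

Next, the orbitals of the separate partners. Partner A has the HOMO of partner A at -5.6 eV at B3LYP-D3(BJ)/def2-SVP and the LUMO of partner A at -0.5 eV at B3LYP-D3(BJ)/def2-SVP. Partner B has the HOMO of partner B at -9.1 eV at B3LYP-D3(BJ)/def2-SVP and the LUMO of partner B at -3.3 eV at B3LYP-D3(BJ)/def2-SVP. Pairing them across the two molecules: the gap from the HOMO of partner B to the LUMO of partner A at B3LYP-D3(BJ)/def2-SVP, 8.6 eV, is larger than the gap from the HOMO of partner A to the LUMO of partner B at B3LYP-D3(BJ)/def2-SVP, 2.3 eV.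

How high is the climb to the saddle point? Keeping the structures of the saddle point and of the minima on both sides as B3LYP-D3(BJ)/def2-SVP gave them, the barrier in electronic energy above the separated molecules in the gas phase is 3.8 kcal/mol at B3LYP-D3(BJ)/def2-SVP, 7.0 kcal/mol at M06-2X/def2-TZVP, 4.6 kcal/mol at PBE0-D3(BJ)/def2-TZVP, 9.2 kcal/mol at ωB97X-D/def2-TZVP and 6.6 kcal/mol at ωB97M-V/def2-TZVP. The blind forecast of 9.0 kcal/mol for the barrier in electronic energy above the separated molecules at ωB97M-V/def2-TZVP//B3LYP-D3(BJ)/def2-SVP in the gas phase was 2.4 kcal/mol too high.

What goes into that saddle point? The cost of shape comes next: the electronic distortion energy of partner A at B3LYP-D3(BJ)/def2-SVP in the gas phase, 15.9 kcal/mol, and that of partner B, 15.5 kcal/mol, are about the same. Across from it the calculation sets an electronic interaction energy of -27.6 kcal/mol between the two distorted partners at the transition state at B3LYP-D3(BJ)/def2-SVP in the gas phase.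

Now the geometry of the saddle point, one forming bond at a time. On one side of the ring, the optimised structure has an N8-C9 distance of 2.08 Å at the transition state. The forecast of 2.25 Å for N8-C9 was 0.17 Å too long. Across the ring, the same structure shows an N6-C5 distance of 2.19 Å. For that second distance, the forecast of 2.25 Å for N6-C5 was 0.06 Å too long, which counts as a hit. For scale, the product has an N8-C9 distance of 1.41 Å at the product end of the path and an N6-C5 distance of 1.41 Å.

For the electronic side of the same structure, bond orders are Wiberg bond orders in the IAO basis and charges are IAO charges, at B3LYP-D3(BJ)/def2-SVP. The new bonds come with an N8-C9 bond order of 0.37 at the transition state and an N6-C5 bond order of 0.31. Among the bonds already present in the partners, the saddle point has an N8-N2 bond order of 1.30, a C9-C5 bond order of 2.16 and an N2-N6 bond order of 1.35. Charge has moved as well: partner A has given up 0.27 e of charge at the transition state, and partner B has taken up 0.27 e of charge at the transition state.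

Where does the saddle point sit on the path? In terms of progress, N8-C9 stands at 33% of its change in bond order at the transition state, and N6-C5 stands at 27% of its change in bond order. On average the two forming bonds stand at 30% of their change in bond order. The blind forecast that the transition state would be early holds: this is an early transition state.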